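Which bonds have to be made and broken in `c1ccc(Oc2ccc[c:7]([N:4]=[N+:6]=[N-:5])[n:3]2)cc1>>c1ccc(Oc2ccc[c:7]3[n:4][n:6][n:5][n:3]23)cc1`?

As drawn, from left to right, this step is an azide-tetrazole ring closure.

Start with N3-N5, the one bond that the drawing marks as new: it joins the ring nitrogen N3 to N5, the end atom of the azide chain. No bond breaks as drawn. With that in mind, take each side in turn.

On the left stands a pyridine with a substituent on each of the two carbons next to its ring nitrogen N3. C7 carries the azide group, an unbranched chain of three nitrogens: N4 is bonded to C7, N6 is the central atom with a formal positive charge, and N5 is the end atom with a formal negative charge. The other carbon next to N3 is unlabelled and carries a phenoxy group, whose oxygen links the pyridine to a phenyl ring.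

On the right stands a tetrazolopyridine, drawn with no formal charges. Its new ring has five members, four nitrogens and one carbon, and it shares one edge with the six-membered ring. N3 sits at the fusion of the two rings and has three ring neighbours: C7, N5 and the carbon that bears the phenoxy group. C7-N4, a single bond in the azide, gains double-bond character in the new ring.

Both levels are run on one set of geometries, from B3LYP-D3(BJ)/def2-SVP; all energies are electronic energies in the gas phase; a reaction energy is the difference between the reactant and the product, each at its lowest located minimum. For this step the calculation gives a reaction energy of 8.3 kcal/mol at B3LYP-D3(BJ)/def2-SVP and of 2.3 kcal/mol at ωB97M-V/def2-TZVP: the reaction energy shifts by -6.0 kcal/mol. Over 401 counted steps of this class, the median shift is -5.7 kcal/mol and eight of ten fall between -6.2 kcal/mol and -5.1 kcal/mol; this step, one of those counted, lies inside that span. As to a further step of the class, its reaction energy at B3LYP-D3(BJ)/def2-SVP less 5.7 kcal/mol stands for the one at ωB97M-V/def2-TZVP, allowing 0.6 kcal/mol (how far the span above reaches from its median); the margin tells how well the one level can stand in for the other in this class, not how accurate either is. Worked on this step, 8.3 kcal/mol less 5.7 kcal/mol makes 2.6 kcal/mol, against 2.3 kcal/mol at ωB97M-V/def2-TZVP, a gap of 0.3 kcal/mol, inside the margin.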